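How far along its path does the saddle point of this step lie, how does that go with the reaction energy, and does the step stand with its class?

At the reactant end of the path, before any bond has started to change, the two molecules are those on the left of this scheme: `C[C:2]#[N+:6][S-:9].C[C:3]1=[CH:4]CCCC1=O>>C[C:2]1=[N:6][S:9][C@:3]2(C)C(=O)CCC[C@H:4]12`. The step drawn here, read from left to right, is a 1,3-dipolar cycloaddition of a nitrile sulfide to an alkene.

The nitrile sulfide is `C[C:2]#[N+:6][S-:9]`, with the reacting unit C2, N6, S9 in a row. C2 is joined to N6 by a triple bond as drawn, and it carries a methyl group. N6 bears a formal positive charge. S9 stands at the end of the unit and bears a formal negative charge.

The alkene is `C[C:3]1=[CH:4]CCCC1=O`, a ketone with a six-membered ring. Its carbon-carbon double bond is C3-C4, and it lies inside that ring. C3 carries a methyl group and is bonded directly to the carbonyl carbon. C4 carries one hydrogen and is bonded to a ring methylene group. Three methylene groups in all lead from C4 round the ring to the carbonyl carbon.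

Each end of the reacting unit now takes one carbon of the alkene. At one end, C2-C4 forms, joining the methyl-bearing carbon of the nitrile sulfide to the alkene carbon that carries the hydrogen. At the other end, S9-C3 forms, joining sulfur to the alkene carbon that carries the methyl group and stands next to the carbonyl group. Both new bonds arise in the same step, and no pair of atoms bonded at the start comes apart. C4-C3 drops to a single bond. C2-N6 drops to a double bond.

The product has two rings. A new five-membered ring holding one nitrogen and one sulfur is fused to the original six-membered ring, and the two rings share C3 and C4. Going round the new ring, the atoms are C2, N6, S9, C3 and C4. C2 keeps its methyl group. C3 now bears four groups: its methyl group, the carbonyl carbon, S9 and C4. C4 keeps its hydrogen and its ring methylene neighbour. The carbonyl group stays as it was, and nitrogen and sulfur carry no formal charge in the product as drawn.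

At B3LYP-D3(BJ)/def2-SVP in the gas phase: electronic energies, counted from the complex of the two partners; a bond's progress is the share made of its change in Wiberg bond order between the path's two ends. The barrier comes to 10.2 kcal/mol, the reaction energy to -30.5 kcal/mol. At the saddle point C2-C4 measures 2.19 Å (bond order 0.31) and S9-C3 measures 2.84 Å (bond order 0.18). The 410 steps of its class, computed alike, have a median of 27% for how far the two forming bonds have come at the saddle point, and eight of ten lie between 22% and 32%; here it is 26% on the mean: this step lies inside that span. Of these steps the half with a reaction energy of -33.6 kcal/mol or under has its saddle points at a median of 26%, the other half at 29%: in this class the bonds have come less far at the saddle points of the more downhill steps; this step is of the less downhill half. Three classes, computed alike and ordered by their median reaction energies, each with that median and, behind it, the median of how far the bonds have come at its saddle points: this step's own class, 410 steps: -33.6 kcal/mol, 27%; 251 steps of the kind a [2+2] cycloaddition of two ketenes to a 4-alkylidene beta-lactone (the diketene type): -30.8 kcal/mol, 33%; 143 steps of the kind a [2+2] cycloreversion of a beta-lactone to a ketene and a carbonyl compound: +25.4 kcal/mol, 62%. Eight of ten or more of the steps of this step's class keep within 5 points of its median; allow for as much on a next step of the class; less far the more downhill that next step is. This step's reaction energy is better taken from ωB97M-V/def2-TZVP, which on the same geometries gives -40.2 kcal/mol. At ωB97M-V/def2-TZVP the median reaction energy for this step's class would be about -44 kcal/mol in place of -33.6 kcal/mol.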